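The forecaster saw the drawn structures, the bonds that change, the level, the medium and the question asked. No number of the calculation reached it. The step as drawn is `CC(C)(O)[CH-:4]/[NH+:3]=[N:1]/C.[H][H]>>CC(C)(O)[CH2:4][NH:3][NH:1]C`. Partner A is `C/[N:1]=[NH+:3]/[CH-:4]C(C)(C)O`, which bears N1, N3 and C4, and partner B is `[H][H]`, which bears Ha and Hb. In partner A a carbon with a formal negative charge, C4, is joined to a nitrogen with a formal positive charge, N3, and N3 is doubly bonded to N1. N1 carries a methyl group, and C4 is joined to a carbon bearing a hydroxyl group and two methyl groups. Partner B is a single bond between two hydrogen atoms, Ha and Hb. From the drawing, C4-Ha forms, N1-Hb forms and Hb-Ha breaks. N3-N1 drops to a single bond. The formal charges on C4 and N3 are absent from the product. The reacting atoms C4, N3, N1, Hb and Ha form a ring of five atoms at the transition state.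

From these structures the forecaster reasoned toward a single motion. It pictured the hydrogen molecule lying across the two ends of a three-atom dipole running from C4 through N3 to N1. Ha would move to C4 while Hb would move to N1. The bond between the two hydrogens should break in the same motion. It reasoned that one drawing of the dipole would put negative charge on C4 and another would put it on N1. The forecaster argued that dihydrogen would have to be polarised at the saddle point, with one end hydridic and the other protic. It reasoned that the dipole would pay for this polarisation because neither end was a strong electrophile. It concluded that the barrier would carry this cost. For the saddle point it expected a stretched hydrogen molecule and a forming C4-Ha bond that would still be long. It guessed one figure each for the barrier, for C4-Ha and for Hb-Ha, and it expected a transition state in the middle of the path.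

In the calculation, the path runs in one stage, and the saddle point carries a single imaginary frequency of 1026i cm-1. The frontier orbitals of the two partners come first. Partner A has the HOMO of partner A at -4.6 eV at B3LYP-D3(BJ)/def2-SVP and the LUMO of partner A at 0.0 eV at B3LYP-D3(BJ)/def2-SVP. Partner B has the HOMO of partner B at -11.6 eV at B3LYP-D3(BJ)/def2-SVP and the LUMO of partner B at 1.9 eV at B3LYP-D3(BJ)/def2-SVP. The gap from the HOMO of partner B to the LUMO of partner A at B3LYP-D3(BJ)/def2-SVP, 11.6 eV, is larger than the gap from the HOMO of partner A to the LUMO of partner B at B3LYP-D3(BJ)/def2-SVP, 6.5 eV.

The height of the step is the next question. Energies are given in electronic energy at ωB97M-V/def2-TZVP//B3LYP-D3(BJ)/def2-SVP in the gas phase, unless something else is named, and a barrier is counted from the complex of the two partners. On the geometries optimised at B3LYP-D3(BJ)/def2-SVP, the saddle point's and those of the minima on both sides, the barrier in electronic energy above the complex of the two partners in the gas phase comes to 21.1 kcal/mol at B3LYP-D3(BJ)/def2-SVP, 24.0 kcal/mol at M06-2X/def2-TZVP and 21.9 kcal/mol at ωB97M-V/def2-TZVP. The blind forecast of 27.0 kcal/mol for the barrier in electronic energy above the complex of the two partners at ωB97M-V/def2-TZVP//B3LYP-D3(BJ)/def2-SVP in the gas phase came out 5.1 kcal/mol too high. Between the two ends of the path the calculation places a reaction energy of -46.8 kcal/mol in electronic energy between the minima at the two ends of the path at ωB97M-V/def2-TZVP//B3LYP-D3(BJ)/def2-SVP in the gas phase.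

The geometry of the saddle point comes next. The breaking bond of partner B has Hb-Ha at 0.77 Å at the reactant end of the path and Hb-Ha at 0.95 Å at the transition state. The forecast of 0.98 Å for Hb-Ha came out 0.03 Å too long, which counts as a hit. The carbon side of the ring has C4-Ha at 1.11 Å at the product end of the path and C4-Ha at 1.72 Å at the transition state. The forecast of 1.55 Å for C4-Ha came out 0.17 Å too short. The nitrogen side of the ring has N1-Hb at 1.03 Å at the product end of the path and N1-Hb at 1.51 Å at the transition state.

How far each bond has come needs a measure. The charges are IAO charges and the bond orders are of Wiberg's kind, in the IAO basis, at B3LYP-D3(BJ)/def2-SVP. The three bonds in the ring carry a bond order of 0.32 for C4-Ha at the transition state, a bond order of 0.37 for N1-Hb and a bond order of 0.56 for Hb-Ha. The chain of partner A carries a bond order of 1.33 for C4-N3 and a bond order of 1.21 for N3-N1. Between the partners, partner A has given up 0.04 e of charge at the transition state, and partner B has taken up 0.04 e of charge at the transition state. C4-Ha has made 34% of its change in bond order at the transition state. N1-Hb has made 39% of its change in bond order, and Hb-Ha has made 42% of its change in bond order. The step has a synchronicity of 0.95 at the transition state. At the transition state, N1-Hb and C4-Ha are about equally far along, and at the transition state, Hb-Ha and N1-Hb are about equally far along. On average the three forming and breaking bonds stand at 38% of their change in bond order at the transition state. The blind forecast that the transition state would be central does not hold: the saddle point is early.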